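`N#CC[N+:7]([B-:1](Cl)(Cl)[CH2:5][CH:6]=[CH2:2])=[CH2:9]`

Start with the ring of atoms in which the bonds change, and keep your eye on six of them: B1, C5, C6, C2, C9 and N7. Here is the reaction as drawn, with those labels on it: `N#CC[N+:7]([B-:1](Cl)(Cl)[CH2:5][CH:6]=[CH2:2])=[CH2:9]>>N#CC[N:7]([B:1](Cl)Cl)[CH2:9][CH2:2][CH:6]=[CH2:5]`. As drawn, from left to right, this step is a transfer of the allyl group from boron to the imine carbon within the adduct of an allylborane with an imine, over a ring of six, giving an aminoborane.

What do you have on the left? You have a single molecule, the adduct, with B1 joined directly to N7. B1 carries a formal negative charge and N7 a formal positive one. N7 is doubly bonded to C9, a methylene end. The allyl group hangs on B1 through C5, and its C6 is doubly bonded to C2, a second methylene end. Two chlorine atoms stand on B1, and a cyanomethyl group stands on N7.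

What do you have on the right? You again have a single molecule, the aminoborane, and it carries no formal charges. A four-carbon chain hangs on N7 through C9 and ends at C5.

Which bonds differ between the two drawings? C2-C9 is the new bond, and it joins those two methylene ends. C5-B1 is lost. C6-C5 rises to a double bond. C2-C6 drops to a single bond, and N7-C9 drops to a single bond as well.

Throughout this class one molecule becomes another; the two reaction energies told here are taken between the reactant and the product, each at its lowest located minimum, as the product side's energy less the reactant side's; the geometries, the harmonic frequencies and the energies all come from one level, B3LYP-D3(BJ)/def2-SVP in the gas phase. In electronic energy the reaction energy is -24.8 kcal/mol, with zero-point energy -22.9 kcal/mol: this step's correction comes to +1.9 kcal/mol. Every vibration keeps some energy even at absolute zero, its zero-point energy, and the correction is the change of that energy; as many molecules leave as entered, and what changes is how stiff the vibrations are. Over 17,607 computed steps of every class in which one molecule becomes another (up to 26 non-hydrogen atoms), the corrections centre on a median of 0.0 kcal/mol, with four in five between -0.9 kcal/mol and +1.9 kcal/mol; so the rule by the count of molecules reads, for a step of no known class: its electronic reaction energy unchanged, with 1.9 kcal/mol as the margin. Narrowed to this class (192 counted steps) the median correction is +1.8 kcal/mol and four in five fall between +1.5 kcal/mol and +2.1 kcal/mol; this step lies inside that range. To estimate the reaction energy with zero-point energy of a further step of this class, add 1.8 kcal/mol to its electronic reaction energy and allow a margin of 0.3 kcal/mol, that range's farthest reach from its median, which covers at least four in five of the counted steps; neither margin says how accurate a reaction energy is at this level: each measures the spread of the correction. Worked on this step, the rule by the count of molecules keeps -24.8 kcal/mol; the calculation has -22.9 kcal/mol; the two lie 1.9 kcal/mol apart, inside the count's margin of 1.9 kcal/mol. With the class's median instead, -24.8 kcal/mol plus 1.8 kcal/mol makes -23.0 kcal/mol, 0.1 kcal/mol away from the computed -22.9 kcal/mol, inside the class's margin of 0.3 kcal/mol; on this step the class's rule is the closer of the two.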